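Which bonds have to be made and broken in this step: `COC(=O)c1cccc(-[n:4]2[n:9][n:3][c:8](C)[n:2]2)c1>>COC(=O)c1cccc([N-:4][N+:2]#[C:8]C)c1.[N:9]#[N:3]`?

The two bonds that have to break are C8-N3 and N4-N9, while C8-N2 and N9-N3 are present on the left and are drawn as triple bonds on the right.

The step drawn here, read from left to right, is a loss of dinitrogen from a 2,5-disubstituted tetrazole to a nitrile imine.

Start with the left-hand structure. It is one molecule, a benzene ring carrying two groups: a methyl ester and a five-membered ring of four nitrogens and one carbon. These two groups stand meta to each other on the benzene ring. Now read the tetrazole ring around from its point of attachment. N4 is the ring atom that carries the benzene ring, and its two ring neighbours are N9 and N2. N3 lies between N9 and C8, and C8 closes the circuit back to N2. C8 carries a methyl group, while N2, N3 and N9 carry no substituent. Between N4 and C8 stands N2 on one side of the ring, and the pair N9 and N3 on the other.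

Cutting C8-N3 and N4-N9 therefore takes that pair out of the ring as one unit, with its two atoms still joined to each other. The ring is open, and N4, N2 and C8 remain as a chain.

On the right stand two molecules. One is dinitrogen, with N9-N3 as its triple bond and nothing else attached. The other is the open chain, in which C8-N2 is the new triple bond, N2 bears a formal positive charge and N4 bears a formal negative charge. N4 keeps the benzene ring and C8 keeps the methyl group. The ester group has the same bonds on both sides.

B3LYP-D3(BJ)/def2-SVP for energies, geometries and harmonic frequencies alike, an ideal gas at 298.15 K and 1 atm; in this class one molecule passes through the saddle point, and barriers count from the minimum at the reactant end of the path.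

A Gibbs free energy of activation adds to the electronic barrier the changes in zero-point energy, thermal enthalpy and, times minus the temperature, entropy.

The barrier goes from 38.3 kcal/mol in electronic energy to 34.1 kcal/mol in free energy: by -4.2 kcal/mol.

The entropy term alone comes to -1.3 kcal/mol: a single molecule keeps its translation and nearly all its rotation on the way to the saddle point.

Four in five of 56 counted reactions of the class show a correction from -4.9 kcal/mol to -3.9 kcal/mol, median -4.3 kcal/mol; here it lies inside that range.

What to try on a further reaction of the class: take off 4.3 kcal/mol, allow a margin of 0.6 kcal/mol; at least four cases in five stayed inside that.

38.3 kcal/mol less 4.3 kcal/mol leaves 34.0 kcal/mol; computed: 34.1 kcal/mol; the gap, 0.1 kcal/mol, lies inside the margin.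

How often such an estimate holds was counted on some computed cases of the class; for further cases it may hold less often.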